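`c1(cc[c:6]([c:3](-[c:4]2[n:2](c(C)c([n:1]2)C)[CH2:8]CC)[cH:5]1)[O:9]C)-c1c(C)cccc1C`

The groups flanking the bond C4-C3 open the reading of `c1(cc[c:6]([c:3](-[c:4]2[n:2](c(C)c([n:1]2)C)[CH2:8]CC)[cH:5]1)[O:9]C)-c1c(C)cccc1C`. Next to the axis, N2 bears a methylene carbon, N1 is bare, C6 bears a methoxy group and C5 bears a hydrogen. H8 sits on that methylene carbon, which starts a propyl chain. C4 lies in an imidazole ring, between N1 and N2, and the remaining carbons of that ring each carry a methyl group. C3 lies in a benzene ring, between C5 and C6, and O9 is the oxygen of the methoxy group. The carbon next to C5 carries a dimethylphenyl ring, whose methyl groups flank that link. The motion is the passage of two joined aromatic rings through one plane. The path follows this turn from minimum to minimum. The source of energies and geometries is OrbMol v2, which is a neural network potential. Which edge of the imidazole ring passes which edge of the benzene ring? How far do the rings stand from the plane at each point? Does the bond C4-C3 stretch on the way, and does the angle at C3 open? Which contacts are tightest on each edge? What does the turn cost, and where does the second minimum lie against the first? The saddle point answers first. At the transition state N2 faces C5 and N1 faces C6. The passage with N2 facing C6 was not computed. At the saddle point the twist about C4-C3 comes to 1°; it is about 60° before the turn and about 90° after the turn. The dihedral angle N2-C4-C3-C6 is 179° in the transition state. C4-C3 stays at 1.48 Å throughout. At the transition state the angle C4-C3-C5 comes to 122°; it is 119° before the turn and 120° after the turn. The potential approximates ωB97M-V/def2-TZVPD. On the edge where N2 faces C5, the closest contact at the saddle point is H8···H5 at 1.80 Å. On the edge where N1 faces C6, the closest contact at the saddle point is N1···O9 at 2.62 Å. Gas-phase electronic energy is meant, measured from the starting minimum, where nothing else is named. The turn carries a barrier of 9.5 kcal/mol in electronic energy and a barrier of 11.4 kcal/mol in free energy at 298 K, Grimme's treatment of low modes. The path was traced from one initial conformer. The second minimum sits 1.3 kcal/mol above the first in electronic energy. In free energy at 298 K the end lies at 0.7 kcal/mol against the start. From the second minimum, the saddle point stands at 8.2 kcal/mol in electronic energy for the reverse step.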